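Can you walk me through how this ring gives up its sulfur dioxide?

Gladly, and we will start with nothing but the drawing. Take the reactant, `C[C:3]1(C)[C:8](C2CC2)=[CH:6][CH2:9][S:5]1(=O)=O`. Its ring has five atoms. They are S5, C3, C8, C6 and C9. S5 carries two oxygens and sits between C3 and C9, so both of its ring neighbours are carbons. C3 carries two methyl groups and no hydrogen. Next to it stands C8, which carries a cyclopropyl group and is doubly bonded to C6. C6 has one hydrogen, and C9 is a methylene group joined to C6 and to S5.

Now the whole step as drawn: `C[C:3]1(C)[C:8](C2CC2)=[CH:6][CH2:9][S:5]1(=O)=O>>C[C:3](C)=[C:8](C1CC1)[CH:6]=[CH2:9].O=[S:5]=O`. The step drawn here, read from left to right, is a cheletropic loss of sulfur dioxide from a 3-sulfolene to a diene.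

Read the two sides against each other, atom by atom. C3-S5 breaks and C9-S5 breaks, so S5 leaves with its two oxygens as a molecule of its own. That makes two bonds broken, both at the same sulfur. In the carbon chain that stays behind, C3-C8 rises to a double bond, C6-C9 rises to a double bond, and C8-C6 drops to a single bond. The two methyl groups remain on C3, the cyclopropyl group remains on C8, and C9 becomes a methylene end of the chain.

What the drawing leaves open is the path itself: how the energy runs between the two sides, and where along it the transition state falls. Two conventions before we walk it. Unless the sentence names something else, read every energy as electronic energy at B3LYP-D3(BJ)/def2-SVP in the gas phase and every barrier as measured from the minimum at the reactant end of the path. Charges are IAO charges and bond orders are Wiberg bond orders in the IAO basis.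

Keep your eye on S5 and on its bonds to C3 and C9: 26% of the way along the stretch of the path in which the bonds change, the electronic energy at B3LYP-D3(BJ)/def2-SVP in the gas phase lies 16.7 kcal/mol above the minimum at the reactant end of the path; C3-S5 measures 2.05 Å (bond order 0.56), C9-S5 measures 2.17 Å (0.52).

Where does the transition state lie? 47% of the stretch of the path in which the bonds change lies before the transition state.

And how high does it stand? The calculation finds a 21.8 kcal/mol barrier above the minimum at the reactant end of the path, in electronic energy at B3LYP-D3(BJ)/def2-SVP in the gas phase. Right beside it stands a 37.1 kcal/mol barrier above the minimum at the reactant end of the path, in electronic energy at ωB97M-V/def2-TZVP//B3LYP-D3(BJ)/def2-SVP in the gas phase.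

How far have the two bonds at S5 gone by that point? The two breaking bonds have made 57% of their change in bond order at the transition state, on average: by that measure (under 40% early, over 60% late) it is central; where it lies on the way, in per cent of the stretch, is another measure. Along the path the bonds change in one stage.

Now go back to S5, and to C3-S5 and C9-S5 in particular: 98% of the way along the stretch of the path in which the bonds change, the electronic energy at B3LYP-D3(BJ)/def2-SVP in the gas phase lies 11.4 kcal/mol above the minimum at the reactant end of the path; C3-S5 measures 2.69 Å (bond order 0.10), C9-S5 measures 3.00 Å (0.04).

At 98% of that stretch the path is not yet at its end: the energy there lies 8.7 kcal/mol above the minimum at the product end of the path. For the step as a whole, the computed figure is a reaction energy that comes to 2.7 kcal/mol between the minima at the two ends of the path, in electronic energy at B3LYP-D3(BJ)/def2-SVP in the gas phase. B3LYP-D3(BJ)/def2-SVP puts this step's reaction energy too low: on the same geometries ωB97M-V/def2-TZVP gives +16.3 kcal/mol.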